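The structures as drawn, `C/[N:9]=[N+:1](\C)[N-:4]C(=O)C(F)(F)F.C=CC[CH:2]=[CH2:5]>>C=CC[C@H:2]1[N:4](C(=O)C(F)(F)F)[N:1](C)[N:9](C)[CH2:5]1`, place methyl groups on both N9 and N1. N1 bears the formal positive charge, while N4, with the formal negative charge, carries the trifluoroacetyl group. On the other partner, C2 carries the allyl group and C5 is a bare methylene end. The allyl group keeps its own carbon-carbon double bond in the product, where it stands as a side chain on the ring.

As drawn, from left to right, this step is a 1,3-dipolar cycloaddition of an azimine to an alkene.

Two bonds form, N9-C5 and N4-C2, and the product contains a five-membered ring made up of C2, N4, N1, N9 and C5. Reading the two sides against each other, N9-N1 drops to a single bond and C5-C2 drops to a single bond. The formal charges on N1 and N4 are gone in the product, where each of the three ring nitrogen atoms has three single bonds.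

At the saddle point the reacting atoms form a ring of five atoms, and the arrangement is endo. That saddle point and the minima on both sides were optimised at B3LYP-D3(BJ)/def2-SVP; each other level in this discussion is a single point on those structures. What stays open concerns the energy. How high does this saddle point stand above the separated molecules at each level, and how far does the figure differ from one level to another? What reaction energy does each level assign to the step?

What follows is electronic energy at B3LYP-D3(BJ)/def2-SVP in the gas phase wherever nothing else is named, with each barrier counted from the separated molecules.

Consider the differences before the values. The basis set is the one thing that differs at the level taken first: going from B3LYP-D3(BJ)/def2-SVP to B3LYP-D3(BJ)/def2-TZVP//B3LYP-D3(BJ)/def2-SVP, in electronic energy in the gas phase, raises the barrier, counted from the separated molecules, by 6.1 kcal/mol. Next comes another functional on the original basis set: going from B3LYP-D3(BJ)/def2-SVP to PBE0-D3(BJ)/def2-SVP//B3LYP-D3(BJ)/def2-SVP, in electronic energy in the gas phase, moves the barrier, counted from the separated molecules, by 0.7 kcal/mol, which counts as about the same. The remaining level differs in both functional and basis set: going from B3LYP-D3(BJ)/def2-SVP to ωB97X-D/def2-TZVP//B3LYP-D3(BJ)/def2-SVP, in electronic energy in the gas phase, raises the barrier, counted from the separated molecules, by 8.8 kcal/mol.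

How high, then, does the saddle point stand at each level? Keeping the structures of the saddle point and of the minima on both sides as B3LYP-D3(BJ)/def2-SVP gave them, the barrier in electronic energy above the separated molecules in the gas phase is 4.7 kcal/mol at B3LYP-D3(BJ)/def2-SVP, 10.8 kcal/mol at B3LYP-D3(BJ)/def2-TZVP, 4.0 kcal/mol at PBE0-D3(BJ)/def2-SVP and 13.5 kcal/mol at ωB97X-D/def2-TZVP.

Now the reaction energies, for the step that ends in `C=CC[C@@H]1CN(C)N(C)N1C(=O)C(F)(F)F`. The level of the geometry gives a reaction energy in electronic energy between the separate, relaxed molecules of the two sides at B3LYP-D3(BJ)/def2-SVP in the gas phase that comes to -44.7 kcal/mol. With the other basis set, the step has a reaction energy in electronic energy between the separate, relaxed molecules of the two sides at B3LYP-D3(BJ)/def2-TZVP//B3LYP-D3(BJ)/def2-SVP in the gas phase that comes to -34.5 kcal/mol. With the other functional on the original basis set, the calculation arrives at a reaction energy in electronic energy between the separate, relaxed molecules of the two sides at PBE0-D3(BJ)/def2-SVP//B3LYP-D3(BJ)/def2-SVP in the gas phase that comes to -52.9 kcal/mol. The level that differs in both functional and basis set assigns the step a reaction energy in electronic energy between the separate, relaxed molecules of the two sides at ωB97X-D/def2-TZVP//B3LYP-D3(BJ)/def2-SVP in the gas phase that comes to -43.8 kcal/mol.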